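`CCC[C:2](CCC)=[CH:8][CH2:6][N:3]=[N+:7]=[N-:5]`

Take the reactant as drawn: C2 carries two propyl chains and a double bond to C8, C8 carries one hydrogen and is joined to the methylene carbon C6, and C6 holds the azide group through N3, with N7 in the middle and N5 at the outer end. Where does that chain of atoms go? Here is the step as drawn: `CCC[C:2](CCC)=[CH:8][CH2:6][N:3]=[N+:7]=[N-:5]>>CCC[C:2](CCC)([CH:8]=[CH2:6])[N:5]=[N+:7]=[N-:3]`

Now read the right-hand side. N5 sits on C2, which keeps both propyl chains, and C6 has become a methylene end on C8. So N5-C2 forms and N3-C6 breaks. C6-C8 rises to a double bond, and C8-C2 drops to a single bond.

As drawn, from left to right, this step is a [3,3]-sigmatropic shift of an allylic azide (Winstein rearrangement).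

Here are the questions for you. How high is the barrier of this step? And when somebody quotes "the barrier", which number do they mean: which kind of energy, and counted from where?

What follows is electronic energy at ωB97M-V/def2-TZVP on geometries from B3LYP-D3(BJ)/def2-SVP in the gas phase wherever nothing else is named, with each barrier counted from the reactant at its lowest located minimum. The calculation arrives at a barrier of 24.8 kcal/mol in electronic energy above the reactant at its lowest located minimum at ωB97M-V/def2-TZVP//B3LYP-D3(BJ)/def2-SVP in the gas phase.

Now walk through the kinds of energy for this one saddle point. And with zero-point energy? You read a barrier of 23.5 kcal/mol in electronic energy with zero-point energy above the reactant at its lowest located minimum at ωB97M-V/def2-TZVP//B3LYP-D3(BJ)/def2-SVP in the gas phase. Take the same move at the level of the geometries: at B3LYP-D3(BJ)/def2-SVP in the gas phase, electronic energy with zero-point energy in place of electronic energy lowers the barrier, counted from the reactant at its lowest located minimum, by 1.3 kcal/mol.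

Enthalpy comes next, with a barrier of 23.1 kcal/mol in enthalpy above the reactant at its lowest located minimum at ωB97M-V/def2-TZVP//B3LYP-D3(BJ)/def2-SVP in the gas phase. The level of the geometries has its own entry here: at B3LYP-D3(BJ)/def2-SVP in the gas phase, enthalpy in place of electronic energy lowers the barrier, counted from the reactant at its lowest located minimum, by 1.7 kcal/mol.

What about free energy? Here you meet a barrier of 25.5 kcal/mol in free energy (harmonic, 1 atm) above the reactant at its lowest located minimum at ωB97M-V/def2-TZVP//B3LYP-D3(BJ)/def2-SVP in the gas phase. The low modes can be treated apart, and then the figure is a barrier of 24.4 kcal/mol in free energy (low modes after Grimme, 1 atm) above the reactant at its lowest located minimum at ωB97M-V/def2-TZVP//B3LYP-D3(BJ)/def2-SVP in the gas phase.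

One choice remains. For dissolved species, the standard state of a free energy is the fixed concentration at which each species is taken to be present. Switch it for the harmonic treatment, and you have a barrier of 25.5 kcal/mol in free energy (harmonic, 1 M) above the reactant at its lowest located minimum at ωB97M-V/def2-TZVP//B3LYP-D3(BJ)/def2-SVP in the gas phase. The treatment of the low modes after Grimme brings a barrier of 24.4 kcal/mol in free energy (low modes after Grimme, 1 M) above the reactant at its lowest located minimum at ωB97M-V/def2-TZVP//B3LYP-D3(BJ)/def2-SVP in the gas phase.

From where is all this counted? So far, every barrier has started at the reactant's lowest minimum. The path itself has a minimum at its reactant end, a starting point of its own, and from there the calculation has a barrier of 24.9 kcal/mol in electronic energy above the minimum at the reactant end of the path at ωB97M-V/def2-TZVP//B3LYP-D3(BJ)/def2-SVP in the gas phase.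

Where does the step lead? The step has a reaction energy in electronic energy between the minima at the two ends of the path at B3LYP-D3(BJ)/def2-SVP in the gas phase that comes to 1.1 kcal/mol. It also has a reaction energy in electronic energy between the minima at the two ends of the path at ωB97M-V/def2-TZVP//B3LYP-D3(BJ)/def2-SVP in the gas phase that comes to -0.5 kcal/mol.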